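Start with the bonds to account for in `O=[S:3]1CCC1.O=[N+]([O-])c1ccc([C:5](=[O:9])[O:8][OH:7])cc1>>O=[S:3]1(=[O:7])CCC1.O=[N+]([O-])c1ccc([C:5]([OH:9])=[O:8])cc1`: S3-O7 and H7-O9 form, O7-H7 and O7-O8 break. In the drawing, C5-O9 drops to a single bond and O8-C5 rises to a double bond. S3 stands in a four-membered ring and keeps its ring bonds and its own oxygen, while O7 passes from the peroxy group to sulfur and H7 passes from O7 to O9. The step drawn here, read from left to right, is an oxidation of a sulfoxide to a sulfone by a peracid. The barrier is computed for the neutral sulfoxide and the neutral peracid in the gas phase, so it gives no rate, and this step alone does not show how a sulfoxide compares with its sulfide.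

One saddle point lies behind this step, and a bare number for its height leaves three things open. Which kind of energy is meant, from which starting point is it counted, and by which method? Those answers have to be fixed before any height can be quoted. What follows is electronic energy at ωB97M-V/def2-TZVP on geometries from B3LYP-D3(BJ)/def2-SVP in the gas phase, with each barrier counted from the separated molecules, wherever nothing else is named. Its height comes out as a barrier of 15.7 kcal/mol above the separated molecules, in electronic energy at ωB97M-V/def2-TZVP//B3LYP-D3(BJ)/def2-SVP in the gas phase.

Is that starting point the only one worth asking about? The two partners also meet in a complex at the reactant end of the path, and that minimum is a starting point of its own. What is the height from there? The calculation gives a barrier of 20.4 kcal/mol above the complex of the two partners, in electronic energy at ωB97M-V/def2-TZVP//B3LYP-D3(BJ)/def2-SVP in the gas phase. And how far apart do the two starting points lie on the method that produced the geometries? Counted from the complex of the two partners the barrier in electronic energy at B3LYP-D3(BJ)/def2-SVP in the gas phase is 7.8 kcal/mol higher than counted from the separated molecules. Keep basis-set superposition in mind: with a double-zeta basis, partners that sit close use each other's basis functions, so the complex and the saddle point both come out a few kcal/mol too low relative to the separated molecules.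

Now keep the structures and exchange only the method behind the energy. One set of structures, the saddle point and the minima on both sides as optimised at B3LYP-D3(BJ)/def2-SVP, gives a barrier in electronic energy above the separated molecules in the gas phase of 4.1 kcal/mol at B3LYP-D3(BJ)/def2-SVP, 3.1 kcal/mol at B3LYP-D3(BJ)/6-31G(d), 13.9 kcal/mol at ωB97X-D/6-311+G(d,p) and 15.7 kcal/mol at ωB97M-V/def2-TZVP. What does each change amount to against the method of the geometries? Take the other basis set with the same functional. From B3LYP-D3(BJ)/def2-SVP to B3LYP-D3(BJ)/6-31G(d)//B3LYP-D3(BJ)/def2-SVP the barrier, counted from the separated molecules, moves by 1.0 kcal/mol: the two values count as about the same; both barriers are in electronic energy in the gas phase. Next comes the other functional. From B3LYP-D3(BJ)/def2-SVP to ωB97X-D/6-311+G(d,p)//B3LYP-D3(BJ)/def2-SVP the barrier, counted from the separated molecules, rises by 9.8 kcal/mol; both barriers are in electronic energy in the gas phase.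

One question remains: where does the step lead? The path has a -64.0 kcal/mol reaction energy between the minima at the two ends of the path, in electronic energy at B3LYP-D3(BJ)/def2-SVP in the gas phase. The path shows a -79.5 kcal/mol reaction energy between the minima at the two ends of the path, in electronic energy at ωB97M-V/def2-TZVP//B3LYP-D3(BJ)/def2-SVP in the gas phase.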